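In `FC(F)(F)[C@H:5]([CH:9]=[CH2:6])[O:1][C:2](C(F)(F)F)=[NH:3]>>FC(F)(F)/[CH:5]=[CH:9]\[CH2:6][NH:3][C:2](C(F)(F)F)=[O:1]`, N3-C6 has to be made and O1-C5 has to be broken. As drawn, from left to right, this step is a [3,3]-sigmatropic rearrangement of an allylic imidate to an amide (the Overman type). On the left stands an open-chain imidate, neutral as drawn. Its carbon C2 bears a trifluoromethyl group, a double bond to N3 and a single bond to O1, and N3 has one hydrogen on it. O1 links C2 to C5, a stereocentre as drawn. C5 bears one hydrogen, a second trifluoromethyl group and a vinyl group, in which C9 is the inner carbon and C6 the methylene end. On the right stands an open-chain amide, also neutral as drawn, with the same atoms rearranged. C2-O1 rises to a double bond, and N3-C2 drops to a single bond, which gives the amide carbonyl at C2 with N3 as its nitrogen. At the other end of the chain, C9-C6 drops to a single bond and C5-C9 rises to a double bond. C6 is now a methylene group between N3 and C9. C5 is now an alkene carbon with one hydrogen and its trifluoromethyl group, and the stereocentre is gone. The new double bond is drawn with that trifluoromethyl group and C6 on the same side. One set of geometries, optimised at B3LYP-D3(BJ)/def2-SVP, serves both levels; the comparison is of electronic energies in the gas phase; a reaction energy is the difference between the reactant and the product, each at its lowest located minimum. This step's reaction energy is -19.8 kcal/mol at B3LYP-D3(BJ)/def2-SVP and -18.4 kcal/mol at B3LYP-D3(BJ)/def2-TZVP: the reaction energy shifts by +1.4 kcal/mol. Among the 279 steps counted for this class, shifts run from +0.6 kcal/mol to +2.5 kcal/mol in eight cases of ten, with a median of +1.6 kcal/mol; this step is among those counted and lies inside that span. Given a further step of the class, add 1.6 kcal/mol to its reaction energy at B3LYP-D3(BJ)/def2-SVP to estimate the one at B3LYP-D3(BJ)/def2-TZVP; the margin is 1.0 kcal/mol, that span's farthest reach from its median; it is the shift's spread that the margin measures: how near either level comes to the true value is another matter. For this step the rule yields -19.8 kcal/mol plus 1.6 kcal/mol, that is -18.2 kcal/mol, against -18.4 kcal/mol at B3LYP-D3(BJ)/def2-TZVP, a gap of 0.2 kcal/mol, inside the margin.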